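On seeing these two structures, the first thought would be of a cis chain of five carbons with a methyl group at one end. Let us write up what the forecaster saw: `C=C(c1ccccc1Cl)/[CH:8]=[CH:7]\[CH:2]=[CH:4]/[CH3:5]>>C=C(c1ccccc1Cl)[CH2:8]/[CH:7]=[CH:2]\[CH:4]=[CH2:5]`.

We read the labels along the board. H5 is bonded to C5, the methyl carbon, and the chain runs on through C4, C2 and C7 to C8. C8 is joined to a carbon that carries a terminal methylene and a benzene ring, and the chlorine stands on the ring carbon next to that attachment. Comparing the two sides, H5-C8 is the new bond and H5-C5 is lost. C5-C4 and C2-C7 each rise to a double bond, while C4-C2 and C7-C8 each drop to a single bond. On the right, C8 is a methylene between C7 and the carbon that bears the ring.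

As drawn, from left to right, this step is a [1,5]-sigmatropic hydrogen shift.

Now we follow the forecaster's argument. The forecaster reasoned that the conjugated chain of the reactant would run from the diene through the neighbouring alkene into the ring. It reasoned that the new tetrahedral C8 would cut that chain in the product. The forecaster judged that the new terminal diene would be less substituted than the internal one, and that both effects would make the step uphill. An uphill shift of this kind, it argued, should have a transition state displaced toward the product. The forecaster concluded that the transition state would be late. The forecaster pictured the breaking bond from C5 as already stretched and the forming bond to C8 as comparatively short, and it guessed a definite length for each. The forecaster argued that the cis arrangement must be frozen and that the hydrogen must bridge two carbons that are apart at rest. It guessed one figure for the free-energy barrier from these two demands.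

We turn to the calculation, and we begin at the saddle point, which has a single imaginary frequency of 1559i cm-1. Our hydrogen starts out on the methyl carbon, with an H5-C5 distance of 1.10 Å at the reactant end of the path. At the saddle point the optimised structure has an H5-C5 distance of 1.42 Å at the transition state. The forecast of 1.46 Å for H5-C5 was 0.04 Å too long, which counts as a hit. Now the receiving carbon, where the path ends with an H5-C8 distance of 1.10 Å at the product end of the path. The saddle point itself has an H5-C8 distance of 1.46 Å at the transition state. The forecast of 1.38 Å for H5-C8 was 0.08 Å too short, which counts as a hit. H5-C5 at the transition state, 1.42 Å, is shorter than H5-C8, 1.46 Å.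

To see how far each bond has travelled, we need one measure: bond orders are Wiberg bond orders in the IAO basis and charges are IAO charges, at B3LYP-D3(BJ)/def2-SVP. The hydrogen's two bonds show an H5-C8 bond order of 0.44 at the transition state and an H5-C5 bond order of 0.46. Along the carbon chain we write down a C5-C4 bond order of 1.43 and a C2-C7 bond order of 1.53, then a C4-C2 bond order of 1.38 and a C7-C8 bond order of 1.29. H5-C8 has covered 47% of the way to its product bond order, and H5-C5 has covered 52% of the way to its product bond order. The two forming and breaking bonds have made 50% of their change in bond order on average, with a synchronicity of 0.96 at the transition state. As for the position of the saddle point on the path, the blind forecast that the transition state would be late does not hold: the transition state is central. At the transition state, H5-C5 and H5-C8 are about equally far along, and along the path H5-C5 and H5-C8 change together. The path runs in one stage.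

Next, the charges on the atoms in motion. The hydrogen goes from a charge of 0.14 e on H5 at the reactant end of the path to a charge of 0.15 e on H5 at the transition state. For the methyl carbon we note a charge of -0.39 e on C5 at the reactant end of the path and a charge of -0.34 e on C5 at the transition state. For the receiving carbon we note a charge of -0.14 e on C8 at the reactant end of the path and a charge of -0.21 e on C8 at the transition state.

That leaves the energies, and our convention goes on the board: energies are given in free energy (harmonic, 1 atm) at ωB97X-D/def2-TZVP//B3LYP-D3(BJ)/def2-SVP in the gas phase, unless something else is named, and a barrier is counted from the reactant at its lowest located minimum. For the step as a whole the calculation reports a reaction energy in free energy (harmonic, 1 atm) between the separate, relaxed molecules of the two sides at ωB97X-D/def2-TZVP//B3LYP-D3(BJ)/def2-SVP in the gas phase that comes to 2.6 kcal/mol. What does a surrounding continuum do to the climb? Going from the gas phase to the SMD (solvation model based on density) continuum model of acetonitrile at B3LYP-D3(BJ)/def2-SVP, in electronic energy, moves the barrier, counted from the reactant at its lowest located minimum, by 0.9 kcal/mol, which counts as about the same. Going from the gas phase to the SMD (solvation model based on density) continuum model of toluene at B3LYP-D3(BJ)/def2-SVP, in electronic energy, moves the barrier, counted from the reactant at its lowest located minimum, by 0.3 kcal/mol, which counts as about the same. How high is the climb itself? With the saddle point and the minima on both sides kept as optimised at B3LYP-D3(BJ)/def2-SVP, the barrier in free energy (harmonic, 1 atm) above the reactant at its lowest located minimum in the gas phase comes to 38.1 kcal/mol at B3LYP-D3(BJ)/def2-SVP, 39.7 kcal/mol at B3LYP-D3(BJ)/6-31G(d), 40.0 kcal/mol at ωB97M-V/def2-TZVP, 38.8 kcal/mol at ωB97X-D/def2-SVP and 40.5 kcal/mol at ωB97X-D/def2-TZVP. The blind forecast of 36.0 kcal/mol for the barrier in free energy (harmonic, 1 atm) above the reactant at its lowest located minimum at ωB97X-D/def2-TZVP//B3LYP-D3(BJ)/def2-SVP in the gas phase was 4.5 kcal/mol too low.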